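Here is the problem as it is set. Take the reaction `NC1N[CH2:7][C:2]1(O)[OH:6].[CH2:9]=[CH2:8]>>NC(N[CH2:7][CH2:8][CH3:9])[C:2](O)=[O:6]`, in which a four-membered ring with two hydroxyl groups on one carbon meets ethene and one open-chain acid comes out. How high is the barrier, and which of the two forming bonds, C9-H6 or C7-C8, is further along at the transition state? For the convention, energies are given in electronic energy at B3LYP-D3/TZVP in the gas phase, unless something else is named, and a barrier is counted from the separate reactants, each as the data set optimised it on its own. Bond orders and charges are ours, at B3LYP-D3(BJ)/def2-SVP on the geometries of the RGD1 data set; the energies are that set's own, at B3LYP-D3/TZVP; the set assigned the saddle point to this reaction with a trained classifier, and it reports no path followed from it at a DFT level.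

Now the solution, and you begin with the drawn structures. In the reactant `NC1N[CH2:7][C:2]1(O)[OH:6]`, C2 is a ring carbon that carries two hydroxyl groups, and C7 is the ring methylene next to it. The partner is `[CH2:9]=[CH2:8]`. What must change? In the product `NC(N[CH2:7][CH2:8][CH3:9])[C:2](O)=[O:6]` the ring is open and a propyl chain hangs on the nitrogen. C7-C2 breaks and O6-H6 breaks. C7-C8 forms and C9-H6 forms. C2-O6 rises to a double bond, and C8-C9 drops to a single bond. Count the reacting atoms, C7, C2, O6, H6, C9 and C8, and you have a ring of six atoms at the transition state.

What would one guess from the structures alone? The forecaster reasoned that opening the four-membered ring should ease the cost. It reasoned that the growing carbon-oxygen double bond should support C2 as C7 leaves. Against that, the forecaster argued that plain ethene would give the new carbon-carbon bond scant electrostatic help, and that moving a hydrogen from oxygen to an alkene carbon should be costly. The forecaster judged that the ring opening would pull the barrier toward the bottom of the range it assumed for such six-centre transfers. For the geometry, the forecaster pictured C7-C2 stretched about to the middle of its cleavage. It expected C7-C8 to be a little longer than that.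

How high is the climb? The calculation gives a barrier of 55.5 kcal/mol in electronic energy at B3LYP-D3/TZVP in the gas phase (above the separate reactants, each as the data set optimised it on its own). On the barrier: the blind forecast of 44.0 kcal/mol for the barrier in electronic energy at B3LYP-D3/TZVP in the gas phase (above the separate reactants, each as the data set optimised it on its own) came out 11.5 kcal/mol too low. For the two sides the calculation gives a -51.8 kcal/mol reaction energy in electronic energy at B3LYP-D3/TZVP in the gas phase (between the molecules of the two sides, each as the data set optimised it on its own). The way back then faces a reverse barrier of 107.3 kcal/mol in electronic energy at B3LYP-D3/TZVP in the gas phase (above the product as the data set optimised it on its own).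

What does the saddle point look like? The calculation gives lengths of 1.32 Å for C9-H6 and 2.48 Å for C7-C8 and 1.27 Å for O6-H6 and 2.14 Å for C7-C2 at the transition state. On the breaking ring bond: the forecast of 2.15 Å for C7-C2 came out 0.01 Å too long, which counts as a hit. On the new carbon-carbon bond: the forecast of 2.20 Å for C7-C8 came out 0.28 Å too short.

How far has each bond come? A word on the measures: charges are IAO charges and bond orders are Wiberg bond orders in the IAO basis, at B3LYP-D3(BJ)/def2-SVP on the data set's geometries. On the two forming bonds: C9-H6 stands at 48% of its change in bond order at the transition state, and C7-C8 stands at 32% of its change in bond order. On the two breaking bonds: O6-H6 stands at 55% of its change in bond order, and C7-C2 stands at 54% of its change in bond order. The calculation also gives a synchronicity of 0.89 at the transition state, and the transition state is central. That leaves the second question of the problem, and here the bond order of C7-C8 at the transition state, 0.31, is smaller than that of C9-H6, 0.45.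

Answer: a barrier of 55.5 kcal/mol in electronic energy at B3LYP-D3/TZVP in the gas phase (above the separate reactants, each as the data set optimised it on its own); C9-H6 further along than C7-C8 at the transition state. A second calculation, at the more reliable ωB97M-V/def2-TZVP//B3LYP-D3(BJ)/def2-SVP and with each molecule at its lowest located minimum, gives this step a forward barrier of 65.5 kcal/mol.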